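`C/[N:9]=[N+:5](\C)[N-:2]C(=O)C(F)(F)F.FC(F)(F)[C:4]#[CH:3]`

Five atoms make up the ring in which the bonds change: N9, N5 and N2 of `C/[N:9]=[N+:5](\C)[N-:2]C(=O)C(F)(F)F`, together with C3 and C4 of `[CH:3]#[C:4]C(F)(F)F`. What can be read from the drawings alone? In the nitrogen chain, N9 and N5 are joined by a double bond, N5 carries the positive formal charge and N2 the negative one. N9 and N5 each bear a methyl group, and N2 bears the trifluoroacetyl group. In the alkyne, C4 bears the trifluoromethyl group and C3 bears a hydrogen.

The two ends of the nitrogen chain, N9 and N2, must each take one alkyne carbon, and the two alkyne ends differ. That makes a fork with two branches. On path 1, N9-C3 and N2-C4 form: `C/[N:9]=[N+:5](\C)[N-:2]C(=O)C(F)(F)F.FC(F)(F)[C:4]#[CH:3]>>C[N:9]1[N:5](C)[N:2](C(=O)C(F)(F)F)[C:4](C(F)(F)F)=[CH:3]1`. On path 2, N9-C4 and N2-C3 form: `C/[N:9]=[N+:5](\C)[N-:2]C(=O)C(F)(F)F.FC(F)(F)[C:4]#[CH:3]>>C[N:9]1[N:5](C)[N:2](C(=O)C(F)(F)F)[CH:3]=[C:4]1C(F)(F)F`. Each product is a ring of five atoms with a double bond between C3 and C4. On both paths, N9-N5 drops to a single bond. The difference lies in the neighbours: the carbon with the trifluoromethyl group ends up bonded to N2 on path 1 and to N9 on path 2.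

The drawings leave several things open. Do the two new bonds come along evenly at each transition state? How high is each barrier? Do the charges on the alkyne carbons differ between the paths? And what separates the two products in energy?

Progress has to be defined before it can be judged. By bond order is meant the Wiberg bond order in the IAO basis, by charge the IAO charge, at B3LYP-D3(BJ)/def2-SVP. Take the branch drawn above as path 1. At the transition state of path 1, N9-C3 and N2-C4 are about equally far along. The other branch gets the same test, and here N2-C3 and N9-C4 are about equally far along at the transition state of path 2. Where on the way from reactants to products do these saddle points stand? The transition state is early in both paths.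

Now for the heights, which mean nothing until the terms of the energies are stated. Unless something else is named, an energy here is an electronic energy at ωB97M-V/def2-TZVP on geometries from B3LYP-D3(BJ)/def2-SVP in the gas phase, and a barrier is counted from the separated molecules. Both branches leave from the same two molecules, and going from path 1 to path 2 lowers the barrier in electronic energy above the separated molecules at ωB97M-V/def2-TZVP//B3LYP-D3(BJ)/def2-SVP in the gas phase by 3.0 kcal/mol, from 10.9 kcal/mol to 7.9 kcal/mol. For the verdict on the fork, path 2 is favoured over path 1, of the paths computed.

What tells the two transition states apart? The shared measures have to be checked before anything else is looked at: the two paths are about the same in the mean share of their change in bond order that the two forming bonds have made, the charge on N9, the charge on N2 and the synchronicity, all at the transition state. The alkyne carbons remain to be examined. Do they carry the same charge on both branches? The calculation places -0.16 e on C3 at the transition state of path 1 and -0.08 e on C4. The other orientation carries -0.12 e on C4 at the transition state of path 2 and -0.12 e on C3.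

One question from the list is still open, the one about the two products. The reaction energy in electronic energy between the separate, relaxed molecules of the two sides at ωB97M-V/def2-TZVP//B3LYP-D3(BJ)/def2-SVP in the gas phase on path 2, -65.2 kcal/mol, is lower than that on path 1, -63.7 kcal/mol. A careful reader will also want the two barriers from the method that supplied the geometries: the barrier in electronic energy above the separated molecules at B3LYP-D3(BJ)/def2-SVP in the gas phase on path 2, 1.7 kcal/mol, is lower than that on path 1, 5.1 kcal/mol.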